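Which bonds does the step `c1ccc([C:7]#[N+:6][N-:8][C:1](c2ccoc2)=[O:5])cc1>>c1ccc(-[c:7]2[o:5][c:1](-c3ccoc3)[n:8][n:6]2)cc1` make and break, and what stands at the reacting atoms on each side? As drawn, from left to right, this step is a ring closure of an N-acyl nitrile imine to a 1,3,4-oxadiazole. One new bond has to be made, C7-O5, joining the carbonyl oxygen to the nitrile carbon of the reactant. No bond has to be broken. C1-O5, the carbonyl double bond of the reactant, drops to a single bond. N8-C1, single in the reactant, rises to a double bond when the product ring is written with localised double bonds. In that same drawing C7-N6, a triple bond in the reactant, drops to a double bond.

The reactant is an open chain. C7 carries a phenyl ring and is triply bonded to N6, which bears a formal positive charge. N6 is bonded to N8, which bears a formal negative charge, and N8 is bonded to the carbonyl carbon C1. Besides O5 and N8, C1 carries a furan ring, joined through a ring carbon that is not bonded to the furan oxygen.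

The product is a neutral molecule with one new ring of five members: two carbons, two nitrogens and one oxygen. O5 is the ring oxygen, bonded to both C7 and C1. C7 stands between O5 and N6 and carries the phenyl ring, while C1 stands between O5 and N8 and carries the furan ring. N6 and N8 are neighbours in the ring and bear no formal charge.

Reaction energies are differences between the reactant and the product, each at its lowest located minimum; both levels are run on one set of geometries, from B3LYP-D3(BJ)/def2-SVP; the energies are electronic, in the gas phase. At M06-2X/def2-TZVP this step's reaction energy is -36.7 kcal/mol; at ωB97M-V/def2-TZVP it is -40.1 kcal/mol: the reaction energy shifts by -3.4 kcal/mol. In this class, with 134 steps counted, shifts run from -3.6 kcal/mol to -3.1 kcal/mol in eight cases of ten, with a median of -3.3 kcal/mol; this step is among those counted and lies inside that span. Given a further step of the class, the reaction energy at ωB97M-V/def2-TZVP is estimated as the one at M06-2X/def2-TZVP less 3.3 kcal/mol; the margin is 0.3 kcal/mol, as far as that span reaches from the median; the margin is on the shift between the two levels alone, not on how accurate either level is. For this step the rule yields -36.7 kcal/mol less 3.3 kcal/mol, that is -40.0 kcal/mol, against -40.1 kcal/mol at ωB97M-V/def2-TZVP, 0.1 kcal/mol away, inside the margin.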